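What happens when these two molecules meet, and what does the transition state look like?

The forecaster reasoned that the trifluoromethyl group would make the molecule carrying it a weaker donor. It reasoned that the bromine would make the other ring a stronger acceptor. Let me set out the pieces of the problem before we follow that thought any further.

The step drawn here, read from left to right, is a Diels-Alder reaction.

Partner A is `[CH2:6]=[CH:5]/[CH:7]=[CH:2]/C(F)(F)F`, which bears C2, C5, C6 and C7, and partner B is `O=C1C=CC(=O)[C:9](Br)=[CH:8]1`, which bears C8 and C9.

Take the drawing slowly. The atoms C2, C7, C5 and C6 of partner A form a chain of alternating double and single bonds, with the trifluoromethyl group on C2 and a methylene end at C6. In partner B, C9 bears the bromine and C8 bears a hydrogen. Two new bonds must form, C2-C8 and C6-C9, and they close a six-membered ring. C5-C7 rises to a double bond, and C6-C5, C7-C2 and C9-C8 each drop to a single bond.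

Now back to the forecast. The forecaster argued that partner B would still carry the reaction through. It expected the weakened donor to push the barrier up. The forecaster thought that the two forming bonds would be clearly unequal. It reasoned that C8 would be the more electrophilic carbon of partner B, so C2-C8 should be the shorter of the two. It expected C6-C9 to be much longer because C9 would have to become a quaternary center. The forecaster concluded that one bond well formed and the other only beginning would place the transition state midway along the path.

Now we can open the calculation, one question at a time, and start with the height of the climb. The level is B3LYP-D3(BJ)/def2-SVP in the gas phase and the energies are given in electronic energy, unless something else is named; a barrier is counted from the separated molecules. This step's numbers are for its exo transition state. The calculation gives a 14.2 kcal/mol barrier in electronic energy above the separated molecules at B3LYP-D3(BJ)/def2-SVP in the gas phase. The blind forecast of 17.0 kcal/mol for the barrier in electronic energy above the separated molecules at B3LYP-D3(BJ)/def2-SVP in the gas phase came out 2.8 kcal/mol too high. The whole step carries a -43.3 kcal/mol reaction energy in electronic energy between the separate, relaxed molecules of the two sides at B3LYP-D3(BJ)/def2-SVP in the gas phase.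

Next, the orbitals of the two molecules. Partner A has the HOMO of partner A at -7.2 eV and the LUMO of partner A at -1.8 eV. Partner B has the HOMO of partner B at -7.7 eV and the LUMO of partner B at -3.9 eV. Put side by side, the gap from the HOMO of partner A to the LUMO of partner B, 3.3 eV, is smaller than the gap from the HOMO of partner B to the LUMO of partner A, 6.0 eV.

Now to the geometry. The transition state has a single imaginary frequency of 447i cm-1, and along the path the bonds change in one stage. Along the path C2-C8 and C6-C9 change together.

Look at the bond to the hydrogen-bearing carbon. The optimised structure has C2-C8 at 2.24 Å at the transition state. The forecast of 2.18 Å for C2-C8 came out 0.06 Å too short, which counts as a hit.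

Turn then to the bromine-bearing carbon, where the computed structure has C6-C9 at 2.24 Å. The forecast of 2.55 Å for C6-C9 came out 0.31 Å too long.

Side by side, C6-C9 at the transition state, 2.24 Å, and C2-C8, 2.24 Å, are about the same. For scale, the new ring carries C6-C9 at 1.52 Å at the product end of the path and C2-C8 at 1.56 Å.

How far have the bonds come? Charges are IAO charges and bond orders are Wiberg bond orders in the IAO basis. Inside partner A the calculation has a bond order of 1.40 for C5-C7 at the transition state, a bond order of 1.47 for C6-C5 and a bond order of 1.44 for C7-C2. In partner B the drawn double bond has a bond order of 1.38 for C9-C8. Between the two molecules, partner A has given up 0.14 e of charge at the transition state, and partner B has taken up 0.14 e of charge at the transition state. The forming bonds have a bond order of 0.35 for C6-C9 at the transition state and a bond order of 0.37 for C2-C8. C6-C9 has covered 35% of the way to its product bond order, and C2-C8 has covered 38% of the way to its product bond order. On average the two forming bonds stand at 37% of their change in bond order, with a synchronicity of 0.95 at the transition state. The blind forecast that the transition state would be central does not hold: this is an early transition state. B3LYP-D3(BJ)/def2-SVP puts this step's barrier too low: on the same geometries ωB97M-V/def2-TZVP gives 21.5 kcal/mol.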